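Groups on and next to the reacting atoms, straight from the drawing: `CC(=O)c1ccc([C:2]2=[C:6](Cl)[C:7](=O)[C:9](=[O:8])[N:5]2C)cc1>>CC(=O)c1ccc(/[C:2]([C:6](Cl)=[C:7]=O)=[N:5]\C)cc1.[C-:9]#[O+:8]`. The step drawn here, read from left to right, is a loss of carbon monoxide from a pyrrole-2,3-dione to an imidoylketene.

The reactant holds a five-membered ring made of C2, C6, C7, C9 and N5. N5 bears a methyl group and is bonded to both C2 and C9. C2 bears a phenyl ring, which carries an acetyl group para to C2. C6 bears a chlorine atom, and the ring's carbon-carbon double bond is C6-C2. C7 and C9 are adjacent carbonyl carbons in the ring: C7 is a ketone carbon whose oxygen has no label, and C9 is double-bonded to O8 and attached to N5. The reactant has no formal charges.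

Two bonds break, N5-C9 and C9-C7, and these are the two ring bonds at C9. C9 departs with O8 as a separate molecule of carbon monoxide, and C9-O8 rises to a triple bond. As drawn, that molecule has a formal minus charge on C9 and a formal plus charge on O8. The ring is open in the other product, which has a chain running from N5 through C2 and C6 to C7. In that chain, N5-C2 rises to a double bond, C6-C2 drops to a single bond and C7-C6 rises to a double bond. C7 now has double bonds to C6 and to its oxygen. No bond of the phenyl ring, the acetyl group or the methyl group is among the bonds that change, and neither is the bond to chlorine.

Barriers from the reactant at its lowest located minimum, in electronic energy, in the gas phase, on geometries optimised at B3LYP-D3(BJ)/def2-SVP. -0.8 kcal/mol: by so much this step's barrier moves from M06-2X/def2-TZVP, 48.1 kcal/mol, to ωB97M-V/def2-TZVP, 47.3 kcal/mol. Over 176 steps of the class, computed alike, that change has a median of +0.1 kcal/mol; its middle eight tenths run from -0.3 kcal/mol to +0.5 kcal/mol: this step lies under the lower end of that span. Between M06-2X/def2-TZVP and ωB97M-V/def2-TZVP the class's median move is small, +0.1 kcal/mol: on a next step of this class computed alike it is the allowance that counts: 0.4 kcal/mol around the barrier at M06-2X/def2-TZVP with the median added, as in eight of ten or more of these steps. On this step itself 48.1 kcal/mol with the median added gives 48.2 kcal/mol, 0.9 kcal/mol from the 47.3 kcal/mol at ωB97M-V/def2-TZVP: outside that allowance; with nothing added the two barriers lie 0.8 kcal/mol apart; this step is one of the 176 steps counted.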